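First reaction: `C[C:7](=O)[C@H:4](N)/[CH:6]=[CH:1]\C>>C[C:7](=O)[C@@H:1](C)/[CH:6]=[CH:4]\N`. Second reaction: `C[NH:9][CH:5](C#N)C#N>>C[NH2+:9][C-:5](C#N)C#N`. Both drawings go into my head ahead of anything else.

Start with the first reaction. What goes in is `C[C:7](=O)[C@H:4](N)/[CH:6]=[CH:1]\C`, one open-chain molecule with six carbons, one nitrogen and one oxygen. C7 is the carbonyl carbon of an acetyl group: it carries a methyl group, the double-bonded oxygen, and C4. C4 is a stereocentre with four different partners: C7, an amino group, a hydrogen and the alkene carbon C6. C6 is double-bonded to C1, and C1 carries the chain's other methyl group. The slashes in the drawing put C4 and that methyl group on the same side of the double bond.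

The change is a walk of the acetyl group along the three-carbon chain C4, C6, C1. C4-C7 breaks and C7-C1 forms: the carbonyl carbon leaves the amine-bearing carbon and lands on the methyl-bearing one. The double bond moves the other way: C6-C1 drops to a single bond and C4-C6 rises to a double bond. At the saddle point the reacting atoms C7, C4, C6 and C1 form a ring of four. Every atom in that ring is a carbon, and all eleven bonds to hydrogen in the drawing stay where they are. The product `C[C:7](=O)[C@@H:1](C)/[CH:6]=[CH:4]\N` has two new features. C1 is now the stereocentre, bearing the acetyl group, a methyl group, a hydrogen and C6. The amino group now sits directly on a double-bonded carbon, C4, and the stereocentre at C4 is gone.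

The level is ωB97M-V/def2-TZVP on geometries from B3LYP-D3(BJ)/def2-SVP in the gas phase throughout; each barrier is counted from the minimum at the reactant end of the path. A frequency calculation at B3LYP-D3(BJ)/def2-SVP gives the zero-point and thermal terms; the temperature is 298.15 K. For the first reaction, in kcal/mol: 60.2 in electronic energy, 58.4 with zero-point energy, 58.2 as an enthalpy, 59.8 as a free energy (harmonic, 1 atm), 59.0 as a free energy (low modes after Grimme, 1 M).

On to the second reaction. What goes in is `C[NH:9][CH:5](C#N)C#N`. C5 is a saturated carbon bearing two cyano groups, the hydrogen H5 and the nitrogen N9. N9 is a secondary amine nitrogen: besides C5 it carries a methyl group and one hydrogen of its own. Counting off the drawing gives five bonds to hydrogen: three in the methyl group, one on N9 from the start, and the one from C5 to H5.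

The change is one hydrogen hopping between neighbours: C5-H5 breaks and N9-H5 forms. The link between C5 and N9 is drawn single on both sides, and the two cyano groups and the methyl group are untouched. The product `C[NH2+:9][C-:5](C#N)C#N` carries two formal charges that are new. N9, with two hydrogens, a methyl group and C5 around it, is written positive. C5, left with three partners, is written negative. The molecule as a whole stays neutral.

The second reaction's barrier in kcal/mol: electronic energy 59.5; with zero-point energy 56.3; enthalpy 56.4; free energy (harmonic, 1 atm) 56.1; free energy (low modes after Grimme, 1 M) 56.2. From 1 atm to 1 M neither free-energy barrier moves: in each reaction one species becomes one saddle point. Apart from the standard state, the last step moves the first reaction's barrier by -0.8 and the second's by +0.1 kcal/mol: the low modes' treatment after Grimme.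

Now the two drawings next to each other. In both, a group leaves one atom and ends on another atom of the same molecule, and the atom count is unchanged from left to right. In the first reaction the travelling group is an acetyl group, it crosses a three-carbon unit, and a double bond shifts along with it; the product is drawn neutral at every atom. In the second reaction the traveller is a single hydrogen, it goes to the atom next door, no multiple bond changes place, and the product is drawn with a plus and a minus. The first reaction has a carbonyl, an alkene and a primary amino group; the second has two cyano groups and a secondary amine. The first has a stereocentre on each side of the arrow, the second has none.

Sorted by what kind of atom does the moving, one or more of the bonds that form or break in the second reaction end at a hydrogen atom, in the first reaction none does; both start from one molecule and end as one. For the acetyl walk, the first reaction's zero-point step, -1.8 kcal/mol, lies between the first and the last tenth of the 2,894 reactions from one molecule with no hydrogen among the atoms whose bonds form or break, whose changing bonds close a ring of four: median -1.9, first and last tenth -3.3 and -0.8 kcal/mol. With the hydrogen hop, the second reaction's zero-point step, -3.2 kcal/mol, lies between the first and the last tenth of the 624 reactions from one molecule, where a hydrogen goes from carbon to nitrogen: median -3.9, first and last tenth -4.9 and -3.1 kcal/mol. Put the walk and the hop next to each other: adding zero-point energy moves the second reaction's barrier by -3.2 and the first reaction's by -1.8 kcal/mol: the second reaction's step is the lower by 1.4 kcal/mol. Back to the counts of bonds to hydrogen taken off the drawings: above 2,500 cm-1 the first reaction has eleven modes in the reactant and eleven at the saddle point, the second five and four; in both the first count equals the number of bonds to hydrogen atoms. In the second reaction C5-H5 breaks, and of the two zero-point steps the modes above 2,500 cm-1 give +0.3 in the first reaction and -4.2 kcal/mol in the second, 4.5 kcal/mol apart, the lower in the second reaction; all other modes together give -2.1 in the first and +1.0 kcal/mol in the second. Hop against walk once again: the zero-point step is the lower where a hydrogen is among the atoms whose bonds form or break, as in 79 of 100 pairs of this kind. The modes above 2,500 cm-1 are the stretches of the bonds to hydrogen; in the second reaction the hydrogen whose bond breaks has no such stretch at the saddle point, and that stretch's zero-point energy comes off the barrier. Finally, acetyl walk beside hydrogen hop: in electronic energy the two barriers lie within 1.0 kcal/mol of each other; in free energy (low modes after Grimme, 1 M) the first reaction's is the higher by 2.8 kcal/mol.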